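Begin with what the forecaster could see and what it could not: it had the drawn structures and the bonds that change, and it had no number from the calculation. Here is the step as it was drawn: `n1nc(ccc1N1CCC(CC1)O[c:5]1c(Br)cc[c:4](F)[cH:8]1)-c1cc(C(=O)O)cnc1.[CH3:6]>>c1c(cncc1C(=O)O)-c1nnc(N2CCC(O[C:5]3=C(C=C[C:4]([C@@H:8]3[CH3:6])F)Br)CC2)cc1`.

The change drawn is an attack of a small carbon radical at a ring carbon of a six-membered aromatic ring.

What can you read off the drawing? The ring carbon C8 carries a hydrogen and sits between C4, which bears the fluorine, and C5, which bears the ether oxygen. The methyl carbon C6 bonds to C8, and C8-C6 is the one bond drawn as forming. No bond is drawn as breaking. In the product, C8 carries both the methyl group and its hydrogen, C8-C4 and C5-C8 are drawn as single bonds, and the unpaired electron is drawn on C4.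

How high should the barrier be? The forecaster reasoned that a small, reactive radical should add exothermically. It reasoned that the lost stabilisation of the aromatic ring should keep the barrier from vanishing. The oxygen on C5 and the fluorine on C4 should help slightly through lone-pair donation at the positions carrying spin. The forecaster expected fluorine's inductive pull to make C8 a little more attractive to a mildly nucleophilic methyl radical. A large, polarisable substrate should add some attraction at the transition state. The forecaster concluded that these small effects should roughly cancel or lean slightly below the barrier of a plain benzene ring.

And the new bond? The forecaster judged that the transition state should be early. It thought a long forming C8-C6 bond typical of methyl addition to unsaturated carbon.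

So to the calculation. Keep in mind the setting: gas-phase electronic energy, with barriers counted from the separate molecules. The source of the coordinates and energies is a neural network potential named OrbMol v2.

How high is the climb, then? The calculation arrives at a 10.8 kcal/mol barrier. The blind forecast of 7.5 kcal/mol for the barrier turned out 3.3 kcal/mol too low. For the step as a whole you get a reaction energy of -14.3 kcal/mol between the separate, relaxed molecules of both sides. The path began from one starting conformer.

Now look at the two ring bonds beside C8. In the reactant you see C8-C4 measuring 1.38 Å at the path's reactant end and C5-C8 measuring 1.39 Å in the path's first minimum. The saddle point has C8-C4 of length 1.41 Å at the transition state and C5-C8 measuring 1.42 Å at the transition state. In the product you find C8-C4 at 1.49 Å at the end of the path and C5-C8 measuring 1.51 Å at the end of the path.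

What about the new bond? The product has C8-C6 measuring 1.55 Å at the product end of the path. The saddle point shows a C8-C6 length of 2.18 Å in the transition state. The forecast of 2.28 Å for C8-C6 was 0.10 Å too long. The potential was trained to match ωB97M-V in def2-TZVPD. One shift fitted to DFT on similar steps raised the energy of the separated reactants by four tenths of a kcal/mol.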